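`C[C:1]([CH:7]=[CH2:9])=[CH2:6].C[N:8]=[O:5]`

Question: what does replacing the methyl group on C1 of the diene by a cyano group do to the barrier and to the transition state of the ring closure with the nitroso compound `C[N:8]=[O:5]`?

The single change is the group on C1. The methyl member starts from the diene `[CH2:9]=[CH:7][C:1](=[CH2:6])C`, the cyano member from the diene `[CH2:9]=[CH:7][C:1](=[CH2:6])C#N`, and both meet the same partner. C1 itself takes up no new bond. It is an inner carbon of the diene, joined to C6 on one side and to C7 on the other. C6 is a methylene end of the diene and binds to O5. The other methylene end, C9, stands beyond C7 and binds to N8. The varied group is therefore next to one reacting end and further off from the other. As drawn for the methyl member, the reaction is `C[C:1]([CH:7]=[CH2:9])=[CH2:6].C[N:8]=[O:5]>>C[C:1]1=[CH:7][CH2:9][N:8](C)[O:5][CH2:6]1`. Two bonds form, C9-N8 and C6-O5, and the product holds a six-membered ring. In both members the reacting atoms form a ring of six atoms at the transition state, and the shape is endo.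

Three things are open. How high is each barrier? Which of the two new bonds has come further in each member? Where does the exchange of the group leave a mark on the reacting atoms?

For the energies, barriers are counted from the separated molecules; unless something else is named they are given in electronic energy, in the gas phase, at ωB97M-V/def2-TZVP//B3LYP-D3(BJ)/def2-SVP. On the barrier, the calculation finds that going from the methyl member to the cyano member lowers the barrier in electronic energy above the separated molecules at ωB97M-V/def2-TZVP//B3LYP-D3(BJ)/def2-SVP in the gas phase by 1.6 kcal/mol, from 14.8 kcal/mol to 13.2 kcal/mol.

Now the transition states. For what comes next, by bond order is meant the Wiberg bond order in the IAO basis, by charge the IAO charge, at B3LYP-D3(BJ)/def2-SVP. The bond next to the varied group is C6-O5, and its counterpart at the other end of the diene is C9-N8. Computed bond orders say that at the transition state of the methyl member, C6-O5 is less advanced than C9-N8. Turning to the other diene, at the transition state of the cyano member, C9-N8 is further along than C6-O5. As to the place on the path, the transition state is early in both members. Set side by side, the two members are about the same in the share of its change in bond order that C9-N8 has made, the share of its change in bond order that C6-O5 has made, the charge on C9, the charge on N8 and the charge on O5, all at the transition state.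

What remains is C6, the reacting atom bonded directly to C1. Here the charge on C6 at the transition state of the methyl member, -0.28 e, is more negative than that at the transition state of the cyano member, -0.24 e.

Where does the step end? In the optimised products, the reaction energy in electronic energy between the separate, relaxed molecules of the two sides at ωB97M-V/def2-TZVP//B3LYP-D3(BJ)/def2-SVP in the gas phase for the methyl member, -35.8 kcal/mol, and that for the cyano member, -36.6 kcal/mol, are about the same.

One more look goes to the energies at the level of the geometries: the barrier in electronic energy above the separated molecules at B3LYP-D3(BJ)/def2-SVP in the gas phase for the methyl member, 5.4 kcal/mol, is higher than that for the cyano member, 4.0 kcal/mol.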